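What sits on the reacting atoms? Read the drawing before trusting anything: `CO/[C:7](=[CH:8]\CCC[CH:4]=[CH2:6])[CH:9]=[CH2:5]>>CO[C:7]1=[CH:9][CH2:5][CH2:6][C@@H:4]2CCC[C@@H:8]21`. A methoxy group sits on C7, which stands between C8 and C9. C7 is double-bonded to C8, and C8 carries a chain of three methylene groups that runs to C4. C4 is double-bonded to the methylene end C6, and C9 is double-bonded to C5, another methylene end. Two bonds form: C8-C4 and C5-C6. C7-C9 rises to a double bond, while C8-C7, C9-C5 and C4-C6 each drop to a single bond. The drawn product holds a five-membered ring fused to a six-membered ring, and the methoxy group stays on the ring double bond. The step drawn here, read from left to right, is an intramolecular Diels-Alder reaction.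

The forecaster reasoned that the methoxy group would concentrate the diene's filled orbital on C8. The forecaster thought that the tether should hold C8 and C4 near each other. It concluded that C8-C4 would form before C5-C6. It expected a path in one stage through a single transition state. The forecaster reasoned that the alkene carried no activating group and that help should come from the methoxy group and the tether. From these points it guessed a height for the barrier. It expected a transition state of central character along the path.

Now test all that. What yardstick do the energies use? Unless something else is named, an energy here is an electronic energy at B3LYP-D3(BJ)/def2-SVP in the gas phase and a barrier is counted from the minimum at the reactant end of the path. And the bonds? Bond orders are Wiberg bond orders in the IAO basis.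

How far apart are C8 and C4, and C5 and C6, on the way up? At 23% of the stretch of the path in which the bonds change, the electronic energy at B3LYP-D3(BJ)/def2-SVP in the gas phase is 15.3 kcal/mol above the minimum at the reactant end of the path, with C8-C4 at 2.52 Å (bond order 0.12), C5-C6 at 2.46 Å (0.15).

Where does the transition state lie? The transition state is reached at 43% of the stretch of the path in which the bonds change. The blind forecast that the transition state would be central does not hold: the two forming bonds have made 34% of their change in bond order at the transition state, on average: by that measure (under 40% early, over 60% late) it is early; where it lies on the way, in per cent of the stretch, is another measure. The ring fusion at that saddle point is cis.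

How high is that saddle point? The calculation gives a barrier of 24.8 kcal/mol at ωB97M-V/def2-TZVP//B3LYP-D3(BJ)/def2-SVP in the gas phase, in electronic energy, above the minimum at the reactant end of the path. Beside it stands a barrier of 19.2 kcal/mol at B3LYP-D3(BJ)/def2-SVP in the gas phase, in electronic energy, above the minimum at the reactant end of the path. The blind forecast of 24.0 kcal/mol for the barrier in electronic energy above the minimum at the reactant end of the path at B3LYP-D3(BJ)/def2-SVP in the gas phase was 4.8 kcal/mol too high.

Do the two forming bonds change in one sweep or in sequence? C8-C4 has made half of its change by 55% of the stretch of the path in which the bonds change, and C5-C6 has made half of its change by 51% of that stretch. The blind forecast that C8-C4 would change before C5-C6 along the path stays open: the calculation does not settle it.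

How many stages does the path have? The forecast that the path would run in one stage holds: the path has a single stage.

And beyond that, how far apart are C8 and C4, and C5 and C6? At 75% of the stretch of the path in which the bonds change, the electronic energy at B3LYP-D3(BJ)/def2-SVP in the gas phase is 1.2 kcal/mol below the minimum at the reactant end of the path, with C8-C4 at 2.00 Å (bond order 0.76), C5-C6 at 1.83 Å (0.86).

The point at 75% of that stretch is not the path's end: its energy stands 41.0 kcal/mol above the minimum at the product end of the path. The step has a -42.2 kcal/mol reaction energy at B3LYP-D3(BJ)/def2-SVP in the gas phase, in electronic energy, between the minima at the two ends of the path.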